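Student: Which bonds have to be made and broken when these two molecules become the product, and what is each molecule to begin with?

Tutor: Let us read it off the drawing: `C[N-:4][N+:6]#[C:7]c1ccc([N+](=O)[O-])cc1.CC(=O)[C:1]#[CH:2]>>CC(=O)[c:1]1[n:4](C)[n:6][c:7](-c2ccc([N+](=O)[O-])cc2)[cH:2]1`.

As drawn, from left to right, this step is a 1,3-dipolar cycloaddition of a nitrile imine to an alkyne.

Two bonds form, C7-C2 and N4-C1, and no pair of bonded atoms comes apart. Among the connections already present, C7-N6 and C2-C1 are each drawn as a triple bond on the left and as a ring bond on the right.

The left side holds two molecules. The nitrile imine is an open chain of N4, N6 and C7, with a negative formal charge on N4 and a positive one on N6, and a nitro group stands para on the benzene ring at C7. The alkyne is a small ketone with its triple bond at the end of the chain.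

The right side holds one molecule, a pyrazole whose five-membered ring is made of C1, N4, N6, C7 and C2, and N4 and N6 carry no formal charge there.

The drawing pairs the ends in one way. N4, which bears a methyl group, bonds to C1, which bears the acetyl group; C7 bonds to C2, the terminal carbon with its hydrogen. The methyl and acetyl groups stand on neighbouring ring atoms, and the aryl ring stands on the ring carbon next to N6.

The class is one in which two molecules become one; energies, geometries and harmonic frequencies alike come from B3LYP-D3(BJ)/def2-SVP, gas phase; both reaction energies are taken between the separate, relaxed molecules of the two sides, the reactant side's energy being taken off the product side's; 298.15 K, every species an ideal gas at 1 atm. In electronic energy the reaction energy is -120.7 kcal/mol, in free energy -99.2 kcal/mol: this step's correction comes to +21.5 kcal/mol. Two molecules end as one, so free motion has turned into vibration: the entropy term alone comes to +16.8 kcal/mol; the rest of the correction, +4.7 kcal/mol, is zero-point energy and thermal enthalpy. Leaving the class aside and counting all 22,021 computed steps in which two molecules become one, none larger than 28 non-hydrogen atoms, the median of the corrections is +18.1 kcal/mol and four in five fall between +16.1 kcal/mol and +19.7 kcal/mol; where no class is known, add 18.1 kcal/mol to the electronic reaction energy and keep a margin of 2.0 kcal/mol. The margin is too narrow for some kinds of joining, though, whose correction is only about 15 kcal/mol. In this class by itself 384 steps are counted: a median correction of +20.0 kcal/mol, with four in five from +18.5 kcal/mol to +21.5 kcal/mol; this step lies at the upper end of that range. On a further step of the class the estimate of the reaction energy in free energy is its electronic reaction energy plus 20.0 kcal/mol, give or take 1.5 kcal/mol (how far that range reaches from its median); neither margin says how accurate a reaction energy is at this level: each measures the spread of the correction. The coarser rule, worked on this step, gives -102.6 kcal/mol where the calculation has -99.2 kcal/mol: 3.4 kcal/mol apart, outside the coarser rule's margin of 2.0 kcal/mol. With the class known, -120.7 kcal/mol plus 20.0 kcal/mol comes to -100.7 kcal/mol, which leaves 1.5 kcal/mol to the computed -99.2 kcal/mol, inside the class's margin of 1.5 kcal/mol; here the class's rule comes nearer.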